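`O=c1o[cH:7][cH:9][cH:4][cH:2]1.C1CC1[CH:5]=[CH2:6]>>O=C1O[C@H:7]2[CH:9]=[CH:4][C@@H:2]1[CH2:6][C@H:5]2C1CC1`

`O=c1o[cH:7][cH:9][cH:4][cH:2]1.c1coc([CH:5]=[CH2:6])n1>>O=C1O[C@H:7]2[CH:9]=[CH:4][C@@H:2]1[CH2:6][C@H:5]2c1ncco1`

The two reactions shown share their class: either one, taken from left to right as drawn, is a Diels-Alder reaction of a 2-pyrone with an alkene.

One swap separates the two drawings: the group on C5 is a cyclopropyl ring in the cyclopropyl member and an oxazol-2-yl ring in the oxazol-2-yl member. Left-hand side, in both members: two separate molecules, the pyrone and an alkene with C6 as its methylene end and C5 as the carbon bearing the group. Right-hand side, in both members: one bicyclic lactone, a six-membered all-carbon ring spanned by a bridge of the ring oxygen and the carbonyl carbon. C2-C6 forms and C7-C5 forms. C4-C9 rises to a double bond. Each of C2-C4, C9-C7 and C6-C5 drops to a single bond. No connection between two atoms is gone entirely. The group stands directly on C5 on both sides, an atom whose bonds change: on the left C5 is an alkene carbon, on the right a saturated ring carbon bonded to C6 and C7. The cyclopropyl group is attached through one carbon of its three-membered ring. The oxazol-2-yl group is attached through the carbon between oxygen and nitrogen in its five-membered ring. The other atoms of each group lie further off.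

What is compared throughout is the electronic reaction energy at B3LYP-D3(BJ)/def2-SVP; lower means further towards the negative; at 1.0 kcal/mol or less apart, two reaction energies are too close to call; for both members the reaction energy is taken between the separate, relaxed molecules of the two sides, right-hand side less left-hand side; in the solvent model no structure is relaxed again: reactants and products stand as optimised in the gas phase.

In the gas phase, -25.5 kcal/mol is computed as the reaction energy of the cyclopropyl member, -23.2 kcal/mol as that of the oxazol-2-yl member, so that the cyclopropyl member lies 2.3 kcal/mol lower.

Taken in a conductor-like polarizable continuum model of acetonitrile, the reaction energy is -24.5 kcal/mol in the cyclopropyl member's case and -22.3 kcal/mol in the oxazol-2-yl member's; the cyclopropyl member's reaction energy is the lower of the two, by 2.2 kcal/mol.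

Subtracting the cyclopropyl member's reaction energy from the oxazol-2-yl member's gives the energy of a formal exchange: the oxazol-2-yl member's reaction forwards, the cyclopropyl member's backwards.

As the medium changes, the cyclopropyl member's reaction energy shifts by +1.0 kcal/mol, the oxazol-2-yl member's by +0.9 kcal/mol; that takes the difference from +2.3 kcal/mol to +2.2 kcal/mol: a change of 0.1 kcal/mol.

In this class, where 178 pairs of 125 reactions are counted, signs aside, the median is 1.0 kcal/mol for a reaction energy's shift and 0.4 kcal/mol for a difference's change, and 0.8 kcal/mol bounds the change in eight pairs out of ten; a lower member is named in the gas phase in 124 pairs; in the conductor-like model of acetonitrile that member stays lower in 115, gives way in none, and the call is too close in 9; this pair is part of that count.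

On a further pair from this class, no correction is applied: the difference in the gas phase is taken over in the conductor-like model of acetonitrile, and eight times out of ten that misses by 0.8 kcal/mol or less; the lower member stays the lower in 115 of 124 pairs that can be ranked; for a single reaction energy the median shift is 1.0 kcal/mol, two times the difference's 0.4 kcal/mol or more; the accuracy of the continuum model is not what these counts test.

This pair's own difference changes by 0.1 kcal/mol between the two settings, within the rule's 0.8 kcal/mol; in the gas phase as in the conductor-like model of acetonitrile, the lower reaction energy belongs to the cyclopropyl member.

How often such an estimate holds was counted on some computed cases of the class; for further cases it may hold less often.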